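`FC(F)(F)[C:6]([O:5][CH2:9][CH:7]=[CH2:2])=[S:8]>>FC(F)(F)[C:6](=[O:5])[S:8][CH2:2][CH:7]=[CH2:9]`

`CC(C)[C:6]([O:5][CH2:9][CH:7]=[CH2:2])=[S:8]>>CC(C)[C:6](=[O:5])[S:8][CH2:2][CH:7]=[CH2:9]`

The pair shown is made of two reactions of a single class: each time, from left to right as drawn, a [3,3] rearrangement of an O-allylic thiono compound to the S-allylic thiolo compound, drawn as one step.

One group is changed between the two drawings: the substituent on C6 is a trifluoromethyl group in the trifluoromethyl member and an isopropyl group in the isopropyl member. On the left-hand side of each reaction stands the thiono compound, with its allyl chain on the oxygen O5 through the methylene carbon C9 and with C2 as the terminal alkene carbon. On the right-hand side stands the thiolo compound, with the allyl chain on the sulfur S8 through C2 and with C9 as the terminal alkene carbon. The ends of the chain have traded roles. The right-hand side has the new bond S8-C2, and O5-C9 is lost. C6-O5 rises to a double bond, and S8-C6 drops to a single bond. Along the chain, C9-C7 rises to a double bond, and C7-C2 drops to a single bond. The changed group is bonded to C6 on both sides. That places it on an atom whose bonds change, and next to O5 and S8, the two atoms that exchange the chain.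

Reactants and products keep the structures optimised at B3LYP-D3(BJ)/def2-SVP, where their harmonic frequencies are computed as well; both reaction energies are defined alike: the difference between the reactant and the product, each at its lowest located minimum, with the left-hand side subtracted; which member has the lower, that is the more negative, reaction energy is said only for differences above 1.0 kcal/mol; the level B3LYP-D3(BJ)/def2-SVP and the gas phase are common to the four reaction energies; the conditions behind a free energy are an ideal gas at 1 atm for each molecule, and 298.15 K.

The reaction energies in electronic energy are -11.4 kcal/mol (the trifluoromethyl member) and -12.3 kcal/mol (the isopropyl member): too close to call, the difference being 0.9 kcal/mol.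

For the reaction energy in free energy the calculation returns -12.1 kcal/mol for the trifluoromethyl member and -14.3 kcal/mol for the isopropyl member: a difference of 2.2 kcal/mol, and the isopropyl member lies lower.

The difference, the isopropyl member's reaction energy less the trifluoromethyl member's, is what a formal exchange would cost or give: the isopropyl member's reaction forwards together with the trifluoromethyl member's backwards.

The shifts from electronic energy to free energy are -0.7 kcal/mol (the trifluoromethyl member) and -2.0 kcal/mol (the isopropyl member); the difference was -0.9 kcal/mol and becomes -2.2 kcal/mol: a change of 1.3 kcal/mol.

For this class the count runs over 155 pairs, which draw on 135 reactions: a reaction energy shifts by 0.9 kcal/mol in the median, a difference by 0.6 kcal/mol (sizes only); eight in ten differences change by 1.2 kcal/mol at most; for the 72 pairs that can be ranked in electronic energy, the ranking in free energy is the same in 55, reversed in 1 and too close to call in 16; this pair was itself counted for the class.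

If a further pair from the class is to be judged, the difference in free energy can be put equal to the one in electronic energy, a rule that is off by 1.2 kcal/mol or less eight times out of ten; the lower member stays the lower in 55 of 72 pairs that can be ranked; one reaction energy alone shifts by 0.9 kcal/mol in the median, more than the 0.6 kcal/mol of a difference but short of double; agreement between the two settings is counted; the accuracy of the harmonic treatment is a separate matter.

Held against that rule, this pair's difference changes by 1.3 kcal/mol, outside the rule's 1.2 kcal/mol; no ranking can be given in electronic energy; in free energy the isopropyl member is the lower.

How often such an estimate holds was counted on some computed cases of the class; for further cases it may hold less often.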